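The reactant `N#Cc1ccc(/[CH:5]=[CH:8]\[CH2:7][SiH3:9])cc1` carries a silyl group on the methylene carbon C7 and a para-cyanophenyl ring on the alkene carbon C5, with C8 between these two carbons; the product is `N#Cc1ccc([C@@H:5]([CH:8]=[CH2:7])[SiH3:9])cc1`. The step drawn here, read from left to right, is a 1,3-silyl shift of an allylsilane. The reactant is an open chain of three carbons attached to the aryl ring. Its double bond joins C5 and C8 and is drawn cis, with the aryl ring on C5 and C7 on C8 standing on the same side of it. C7 bears two hydrogens and Si9, while C8 and C5 bear one hydrogen each. In the product, C5 holds four different substituents, namely the aryl ring, Si9, C8 and one hydrogen, and it is drawn as a stereocentre of one defined configuration. C8 and C7 make up a vinyl group there, with C7 as its terminal methylene. One new bond appears, Si9-C5, and one is gone, Si9-C7. C7-C8 rises to a double bond, and C8-C5 drops to a single bond. One set of geometries, optimised at B3LYP-D3(BJ)/def2-SVP, serves both levels; electronic energies in the gas phase are used throughout; each reaction energy is taken between the reactant and the product, each at its lowest located minimum. For this step the calculation gives a reaction energy of 6.5 kcal/mol at B3LYP/def2-SVP and of 5.1 kcal/mol at B3LYP-D3(BJ)/def2-SVP; the shift is -1.4 kcal/mol. For this class (227 counted steps), the same change of level shifts the reaction energy by -2.0 kcal/mol in the median, by -2.8 kcal/mol to -0.7 kcal/mol in eight of ten; this step, one of those counted, lies inside that span. As to a further step of the class, take 2.0 kcal/mol off its reaction energy at B3LYP/def2-SVP to estimate the one at B3LYP-D3(BJ)/def2-SVP, usually to within 1.3 kcal/mol (how far the span above reaches from its median); the margin is on the shift between the two levels alone, not on how accurate either level is. On this step: 6.5 kcal/mol less 2.0 kcal/mol gives 4.5 kcal/mol; the calculation at B3LYP-D3(BJ)/def2-SVP has 5.1 kcal/mol; 0.6 kcal/mol apart, inside the margin.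

How often such an estimate holds was counted on some computed cases of the class; for further cases it may hold less often.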